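`C[C@@H:9]1[CH:8]=[C:5](c2ccc(Br)cc2)[CH2:1][C:6]1=[O:7]>>C/[CH:9]=[CH:8]/[C:5](c1ccc(Br)cc1)=[CH2:1].[C-:6]#[O+:7]`

`C[C@H:9]1[CH:8]=[C:5](C=O)[CH2:1][C:6]1=[O:7]>>C/[CH:9]=[CH:8]/[C:5](C=O)=[CH2:1].[C-:6]#[O+:7]`

The two reactions shown share their class: either one, taken from left to right as drawn, is a cheletropic loss of carbon monoxide from a cyclic ketone to a diene.

In the 4-bromophenyl member and the formyl member alike, the left-hand side is one molecule: a five-membered ring of the carbons C1, C5, C8, C9 and C6, with C6 as the ketone carbon bearing O7, and a double bond between C8 and C5. The right-hand side of each holds two molecules: an open-chain diene and carbon monoxide. The bond changes are the same in both reactions. C9-C6 and C1-C6 break, and the ring is gone. C6 and O7 make up the carbon monoxide, with C6-O7 drawn as a triple bond where the ketone has a double bond. C9-C8 rises to a double bond, C5-C1 rises to a double bond, and C8-C5 drops to a single bond. One group separates the two members: the 4-bromophenyl group in the one, the formyl group in the other. On the left-hand side it sits on C5, an atom whose bonds change, next to C8 and C1 and two bonds from C6. On the right-hand side it sits on C5 of the diene, the carbon between C8 and C1.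

Two reaction energies within 1.0 kcal/mol of each other are too close to call; otherwise the more negative one is named as the lower; for both members the reaction energy is taken between the separate, relaxed molecules of the two sides, right-hand side less left-hand side; the four reaction energies are computed at B3LYP-D3(BJ)/def2-SVP for the gas phase; the structures of reactants and products were optimised once, at B3LYP-D3(BJ)/def2-SVP, and their harmonic frequencies come from that level too; free energy is meant at 298.15 K, with each molecule as an ideal gas at 1 atm; where one molecule becomes two, vibration is traded for the free motion of a further molecule, and the entropy so gained puts the reaction energy in free energy below the electronic one.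

The 4-bromophenyl member's reaction energy in electronic energy amounts to 30.2 kcal/mol, the formyl member's to 28.5 kcal/mol, so that the formyl member lies 1.7 kcal/mol lower.

The reaction energies in free energy are 15.3 kcal/mol (the 4-bromophenyl member) and 13.7 kcal/mol (the formyl member); the two differ by 1.6 kcal/mol, with the formyl member the lower.

Subtracting the 4-bromophenyl member's reaction energy from the formyl member's gives the energy of a formal exchange: the formyl member's reaction forwards, the 4-bromophenyl member's backwards.

The step from electronic energy to free energy changes the reaction energy of the 4-bromophenyl member by -14.9 kcal/mol and that of the formyl member by -14.8 kcal/mol; that takes the difference from -1.7 kcal/mol to -1.6 kcal/mol: a change of 0.1 kcal/mol.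

Within the class (320 counted pairs from 264 reactions), one reaction energy shifts by 14.8 kcal/mol and a pair's difference by 0.3 kcal/mol (median sizes); in eight pairs out of ten the difference changes by 0.7 kcal/mol at most; ranking is possible in electronic energy for 192 pairs: in free energy the ranking comes out the same in 163, opposite in none, too close to call in 29; that count includes this pair.

If a further pair from the class is to be judged, take the difference as it stands in electronic energy and use that value in free energy: eight pairs out of ten stay within 0.7 kcal/mol; the ranking is kept in 163 of 192 ranked pairs; for a single reaction energy the median shift is 14.8 kcal/mol, two times the difference's 0.3 kcal/mol or more; the 0.7 kcal/mol reflects how the differences scatter, not how accurate the harmonic treatment is.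

Carried over unchanged, this pair's difference would be off by 0.1 kcal/mol, within the 0.7 kcal/mol allowed; the ranking is the same both times: the formyl member lies lower in electronic energy and in free energy.

How often such an estimate holds was counted on some computed cases of the class; for further cases it may hold less often.

With the geometries unchanged, a better level, ωB97M-V/def2-TZVP, gives electronic reaction energies of +24.7 kcal/mol for the 4-bromophenyl member and +24.5 kcal/mol for the formyl member. By those values the two reaction energies are too close to rank. In free energy, by the same corrections as above, they become +9.8 kcal/mol for the 4-bromophenyl member and +9.7 kcal/mol for the formyl member, so there the two reaction energies are too close to rank.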